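The reactant `C[C:4](=[C:2]=O)[C@H:1](C)[CH2:7]N` holds a ketene unit. C2 is the ketene carbon that bears the oxygen, and C4 is its neighbour, which carries a methyl group. C4 is also bonded to C1, a stereogenic carbon with one hydrogen, one methyl group and the methylene carbon C7. C7 in turn bears the amino group. In the product `C/[CH:1]=[C:4](\C)[C:2](=O)[CH2:7]N` the same atoms are joined differently: C7, with its amino group, sits on the carbonyl carbon C2, and C1 is an alkene carbon. Setting the two drawings side by side gives the list of changes. C7-C1 breaks and C7-C2 forms. C4-C1 rises to a double bond, while C2-C4 drops to a single bond. The aminomethyl group thus changes its seat from one terminus of a three-carbon unit to the other, and the reacting atoms C1, C4, C2 and C7 form a ring of four atoms at the transition state.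

What would one expect from the structures alone? The forecaster reasoned that a four-membered cyclic shift of an alkyl carbon should be costly. It reasoned that two features should soften this cost. The forecaster thought that the ketene fragment could take up negative charge in an enolate-like manner when C7 loosens from C1. The forecaster argued that the lone pair of nitrogen could stabilise positive character on C7. The forecaster pictured a saddle point in which C7 would be well detached from C1, and it expected the new bond to C2 to be at its beginning. It therefore expected the breaking bond to be further along than the forming one, and it expected the barrier to be reduced by this assistance.

The geometry of the saddle point comes next. In the calculation, C7-C1 at the transition state, 2.26 Å, is longer than C7-C2, 2.17 Å. On the breaking bond: the blind forecast of 2.15 Å for C7-C1 at the transition state was 0.11 Å too short, which counts as a hit. On the forming bond: the forecast of 2.30 Å for C7-C2 was 0.13 Å too long, which counts as a hit.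

Distances alone do not say how much bonding remains, and a bond-order measure is needed; by bond order is meant the Wiberg bond order in the IAO basis, by charge the IAO charge, at B3LYP-D3(BJ)/def2-SVP on the data set's geometries. The calculation gives a bond order of 0.38 for C7-C1 at the transition state and a bond order of 0.38 for C7-C2. Within the carbon skeleton it gives a bond order of 1.45 for C2-C4 and a bond order of 1.26 for C4-C1. On how far each has changed: C7-C1 has made 62% of its change in bond order, and C7-C2 has made 39% of its change in bond order. On the two changing bonds: the blind forecast that C7-C1 would be further along than C7-C2 at the transition state has the numbers leaning in its favour: they put C7-C1 ahead, though not by enough on every measure for a firm call. Averaged over both, the two forming and breaking bonds have made 50% of their change in bond order on average at the transition state, and this is a central transition state. The question of charge on the migrating carbon can be put to the charges: the calculation gives -0.26 e on C7 at the transition state and 0.36 e on C2. The positive character that the forecaster expected on C7 does not show in these charges.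

How high is the saddle point? For the energies, barriers are counted from the reactant as the data set optimised it on its own; unless something else is named they are given in electronic energy, in the gas phase, at B3LYP-D3/TZVP. The RGD1 data set reports no path followed from this saddle point at a DFT level; it assigned the saddle point to this reaction with a trained classifier; the energies, at B3LYP-D3/TZVP, are the set's own, and the bond orders and charges are ours, at B3LYP-D3(BJ)/def2-SVP on the set's geometries. The data set lists this step in the opposite direction: the side told here as the reactant is the one that it lists as the product, and the barrier told here is counted from the data set's own energies of the saddle point and of that side. The calculation gives a 71.8 kcal/mol barrier in electronic energy at B3LYP-D3/TZVP in the gas phase (above the reactant as the data set optimised it on its own). On the barrier: the blind forecast of 33.0 kcal/mol for the barrier in electronic energy at B3LYP-D3/TZVP in the gas phase (above the reactant as the data set optimised it on its own) was 38.8 kcal/mol too low. For the comparison of the two sides the calculation gives a -8.6 kcal/mol reaction energy in electronic energy at B3LYP-D3/TZVP in the gas phase (between the molecules of the two sides, each as the data set optimised it on its own). For the back reaction it gives an 80.4 kcal/mol reverse barrier in electronic energy at B3LYP-D3/TZVP in the gas phase (above the product as the data set optimised it on its own).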